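Which bonds have to be made and broken in `C[CH2:9][C:7](=O)[NH:1]C(O)O>>O=[C:7]=[N:1]C(O)O.C[CH3:9]`, and what do the reacting atoms bear on each side of the arrow?

C9-H1 has to be made, and N1-H1 and C9-C7 have to be broken.

Sorted by what happens to the bonds, this step stands with steps that start from one molecule, from two public data sets, recomputed at one level, in which likewise a carbon-hydrogen bond forms, a carbon-carbon bond breaks, a hydrogen-nitrogen bond breaks and a carbon-nitrogen single bond becomes a double bond. For the class it counts which bonds change and which of them share an atom, nothing else in the molecule; no member has more than 9 non-hydrogen atoms.

The reactant `C[CH2:9][C:7](=O)[NH:1]C(O)O` is an amide of propanoic acid. Its carbonyl carbon C7 bears a doubly bonded oxygen, the methylene carbon C9 and the nitrogen N1. Beside its bond to C7, C9 carries a methyl group and two hydrogens. N1 carries H1 and a third substituent, a carbon with two hydroxyl groups and one hydrogen. In the drawn reactant, N1 and C7 stand between H1 and C9, and the new C9-H1 bond joins these two ends. At the saddle point the reacting atoms C9, C7, N1 and H1 form a ring of four atoms.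

The step starts from one molecule and ends in two. One product is the isocyanate `O=[C:7]=[N:1]C(O)O`. In it N1-C7 rises to a double bond, C7 bears two double bonds, one to oxygen and one to N1, and N1 bears no hydrogen. The other product is ethane, `C[CH3:9]`, in which C9 bears the former H1 as its third hydrogen beside the methyl group.

The two barriers are taken from the minimum at the reactant end of the path; one level serves throughout, B3LYP-D3(BJ)/def2-SVP, for geometries and harmonic frequencies too; free energies are for an ideal gas at 1 atm, 298.15 K; in this class one molecule passes through the saddle point. A Gibbs free energy of activation adds to the electronic barrier the changes in zero-point energy, thermal enthalpy and, times minus the temperature, entropy. -6.0 kcal/mol: that is the correction of this step, whose barrier is 88.3 kcal/mol in electronic energy and 82.3 kcal/mol in free energy. Taken alone the entropy term amounts to -0.5 kcal/mol; with one molecule, translation is kept and rotation nearly so, and what changes is vibration. -5.2 kcal/mol is the median correction over 163 of the class's steps, and -7.4 kcal/mol to -3.5 kcal/mol holds four in five of them; the step told here lies inside that range. To estimate a further step of this class, take 5.2 kcal/mol off its electronic barrier and expect to be within 2.2 kcal/mol, as for at least four in five counted steps. The rule's answer for this step is 83.1 kcal/mol, the calculated barrier 82.3 kcal/mol; they part by 0.8 kcal/mol: inside the margin.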